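Take this reaction, `N#C[C:5]1=[C:4](OC(F)(F)F)[C@@H:9]2O[C@H:7]1[CH:6]=[CH:2]2>>N#C[c:5]1[c:4](OC(F)(F)F)[cH:9]o[cH:7]1.[CH:2]#[CH:6]`, and look at what you can read off it: a cyano group stands on C5, next to the reacting atom C7, and a trifluoromethoxy group stands on C4, next to the reacting atom C9. The step drawn here, read from left to right, is a retro-Diels-Alder loss of an alkyne from a 7-oxanorbornadiene to a furan. What do you have on the left? One bicyclic molecule, `N#C[C:5]1=[C:4](OC(F)(F)F)[C@H:9]2[CH:2]=[CH:6][C@@H:7]1O2`, with an oxygen bridge and two carbon-carbon double bonds, C4-C5 and C6-C2. What do you have on the right? Two molecules: the furan `N#C[c:5]1[cH:7]o[cH:9][c:4]1OC(F)(F)F`, a five-membered ring with one oxygen in it, and acetylene, `[CH:2]#[CH:6]`. Which atoms end up where? C2 and C6 make up the acetylene, while C9, C4, C5, C7 and the bridge oxygen make up the furan ring. Which bonds are gone? C9-C2 breaks, and C7-C6 breaks. Which bonds are new? None joins two atoms that were apart in the reactant. Drawn with alternating bonds, the furan ring shows this: C9-C4 rises to a double bond, C5-C7 rises to a double bond, and C4-C5 drops to a single bond. In the acetylene, C6-C2 rises to a triple bond. And what sits on the reacting atoms themselves? You find one hydrogen on each of C9, C7, C6 and C2, and no other substituent. For both reaction energies the reactant side's energy is taken off the product side's: a difference between the separate, relaxed molecules of the two sides; the class is one in which one molecule becomes two; a single level serves throughout, B3LYP-D3(BJ)/def2-SVP in the gas phase, for geometries and harmonic frequencies too. The correction of this step is -4.4 kcal/mol: its reaction energy is 19.9 kcal/mol in electronic energy and 15.5 kcal/mol with zero-point energy. Zero-point energy is what vibrations hold even at absolute zero; one molecule ends as two, so some vibrations have turned into free motion, and the product side holds less zero-point energy. Taking every class together, over 8,144 computed steps in which one molecule becomes two, none larger than 24 non-hydrogen atoms, -3.8 kcal/mol is the median correction, and from -5.0 kcal/mol to -2.4 kcal/mol lie four in five; where no class is known, take 3.8 kcal/mol off the electronic reaction energy and keep a margin of 1.4 kcal/mol. Set apart as this class, 242 counted steps show a median correction of -3.8 kcal/mol, with -4.4 kcal/mol to -3.0 kcal/mol for four in five; the step told here stands at the lower end of that range. For a further step of the class: take 3.8 kcal/mol off its electronic reaction energy to obtain the one with zero-point energy; margin 0.8 kcal/mol, that range's farthest reach from its median; both margins are on the correction between the two kinds of energy, neither on the level's own error. For this step the coarser estimate is 16.1 kcal/mol, the computed value 15.5 kcal/mol: 0.6 kcal/mol away, inside the coarser rule's margin of 1.4 kcal/mol. With the class known, 19.9 kcal/mol less 3.8 kcal/mol comes to 16.1 kcal/mol, which leaves 0.6 kcal/mol to the computed 15.5 kcal/mol, inside the class's margin of 0.8 kcal/mol; of the two rules neither lands nearer.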